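Question: for the step `CC(=O)O[C@H:2]1[CH:1]=[N:4][CH2:3]1>>CC(=O)O/[CH:2]=[CH:1]/[N:4]=[CH2:3]`, which bonds change, where on the path does the transition state lie, and how high is the barrier?

Answer: Start at the reactant end of the path, with the ring as drawn on the left. As drawn, from left to right, this step is a four-electron ring opening of a 1-azetine. The ring has four members, and going round it the atoms are C2, C1, N4 and C3. C1 is doubly bonded to N4, N4 is singly bonded to C3, C3 is singly bonded to C2, and C2 is singly bonded to C1. C3 is a methylene carbon and C1 carries one hydrogen. C2 carries one hydrogen and the acetoxy group, attached through an oxygen atom, and the drawn product has this group on C2 as well.

The right side of the arrow shows an open chain, with no ring left. The acetoxy oxygen sits on C2, C2 is doubly bonded to C1, C1 is singly bonded to N4, and N4 is doubly bonded to the methylene carbon C3. Setting the two drawings side by side gives the list of changes. C2-C3 breaks. C2-C1 rises to a double bond. N4-C3 rises to a double bond. C1-N4 drops to a single bond. One bond breaks, none forms, and three bonds change their order.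

That leaves the open questions. Does the path stop anywhere between its two ends? Where in the stretch of bond changes does the transition state lie? How much energy does it take to reach that point, and how does the energy of the two ends compare?

The level is B3LYP-D3(BJ)/def2-SVP in the gas phase and the energies are given in electronic energy, unless something else is named; a barrier is counted from the minimum at the reactant end of the path. For the progress of the bonds, by bond order is meant the Wiberg bond order in the IAO basis, by charge the IAO charge.

The bond to watch along the path is C2-C3, the ring bond between the carbon carrying the acetoxy group and the methylene carbon. At 5% of the stretch of the path in which the bonds change the electronic energy at B3LYP-D3(BJ)/def2-SVP in the gas phase is 11.5 kcal/mol above the minimum at the reactant end of the path, with C2-C3 at 1.71 Å (bond order 0.91).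

Next in view is the stretch up to the top of the climb. Is there a stop on the way? The path runs in one stage. And where does the top lie? The transition state comes at 47% of the stretch of the path in which the bonds change, and judged by how far the bond changes have come, the transition state is central. Where does the breaking bond stand in this stretch? C2-C3 reaches half of its change at 50% of the stretch of the path in which the bonds change.

How high is the top? The climb comes out as a 27.9 kcal/mol barrier in electronic energy above the minimum at the reactant end of the path at B3LYP-D3(BJ)/def2-SVP in the gas phase. Beside it stands a 31.9 kcal/mol barrier in electronic energy above the minimum at the reactant end of the path at ωB97M-V/def2-TZVP//B3LYP-D3(BJ)/def2-SVP in the gas phase.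

Now the other side of the saddle point comes into view. In the drawn chain C2 and C3 share no bond, so the distance and the bond order of C2-C3 are the numbers to read once more. At 99% of the stretch of the path in which the bonds change the electronic energy at B3LYP-D3(BJ)/def2-SVP in the gas phase is 7.4 kcal/mol above the minimum at the reactant end of the path, with C2-C3 at 2.49 Å (bond order 0.12). The point at 99% of that stretch is not the path's end: its energy stands 15.4 kcal/mol above the minimum at the product end of the path. The calculation gives a reaction energy of -8.0 kcal/mol in electronic energy between the minima at the two ends of the path at B3LYP-D3(BJ)/def2-SVP in the gas phase.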